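Start with me at the reactant end of the path, where every bond still stands as drawn. Here is the reaction you are going to follow: `C1CC1[N+:7](=[CH2:5])[O-:8].C[C:6](C)=[CH:9][N+](=O)[O-]>>C[C:6]1(C)[CH2:5][N:7](C2CC2)[O:8][C@H:9]1[N+](=O)[O-]`. As drawn, from left to right, this step is a 1,3-dipolar cycloaddition of a nitrone to an alkene.

Take the nitrone first, `C1CC1[N+:7](=[CH2:5])[O-:8]`. C5 is a methylene end, joined by a double bond to N7. N7 also carries O8 and a cyclopropyl ring, with a formal positive charge on N7 and a formal negative charge on O8. Now the alkene, `C[C:6](C)=[CH:9][N+](=O)[O-]`. C6 carries two methyl groups, C9 carries the nitro group and one hydrogen, and a double bond joins C6 to C9.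

Turn to the right-hand side of the reaction and you find a ring of five atoms: C5, C6, C9, O8 and N7. Two bonds form to close it, C5-C6 and O8-C9. C5-N7 drops to a single bond, and C6-C9 drops to a single bond. The cyclopropyl ring stays on N7, the nitro group stays on C9, and both methyl groups stay on C6.

You need two conventions now. By bond order is meant the Wiberg bond order in the IAO basis, by charge the IAO charge. Energies are given in electronic energy at B3LYP-D3(BJ)/def2-SVP in the gas phase and a barrier is counted from the complex of the two partners, unless something else is named.

Where does the transition state lie? The transition state is reached at 39% of the stretch of the path in which the bonds change. Look at C5-C6 and O8-C9 there: at 39% of the stretch of the path in which the bonds change, the electronic energy at B3LYP-D3(BJ)/def2-SVP in the gas phase is 14.8 kcal/mol above the complex of the two partners, with C5-C6 at 1.96 Å (bond order 0.51), O8-C9 at 2.32 Å (0.26). How high is that climb? The calculation gives a 14.8 kcal/mol barrier at B3LYP-D3(BJ)/def2-SVP in the gas phase, in electronic energy, above the complex of the two partners. Beside it stands an 18.8 kcal/mol barrier at ωB97M-V/def2-TZVP//B3LYP-D3(BJ)/def2-SVP in the gas phase, in electronic energy, above the complex of the two partners.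

Is this transition state early or late? Early or late is judged here by the bond orders: on average the two forming bonds have come 38% of their way at the transition state (early under 40%, late over 60%), which makes it early; the place on the way, in per cent of the stretch, is a second measure. Which of your two new bonds has come further there? At the transition state, O8-C9 is less advanced than C5-C6.

Do the two bonds change together or one after the other? Along the path C5-C6 changes before O8-C9. Where does each of them reach its midpoint? C5-C6 is half changed at 38% of the stretch of the path in which the bonds change, and O8-C9 is half changed at 68% of that stretch. The path runs in one stage.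

Now look at O8-C9 again, with C5-C6 beside it: at 75% of the stretch of the path in which the bonds change, the electronic energy at B3LYP-D3(BJ)/def2-SVP in the gas phase is 6.4 kcal/mol above the complex of the two partners, with C5-C6 at 1.61 Å (bond order 0.88), O8-C9 at 1.88 Å (0.62).

And note: the point at 75% of that stretch is not the path's end: its energy stands 24.5 kcal/mol above the minimum at the product end of the path. For the step as a whole, you have a -18.1 kcal/mol reaction energy at B3LYP-D3(BJ)/def2-SVP in the gas phase, in electronic energy, between the minima at the two ends of the path.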